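`Cl[C:4]1=[CH:5][CH:3]=[CH:1]C1.C[CH:7]=[O:9]>>C[C@H:7]1[C@H:1]2C[C@:4](Cl)([CH:5]=[CH:3]2)[O:9]1`

`C[C:4]1=[CH:5][CH:3]=[CH:1]C1.C[CH:7]=[O:9]>>C[C@@:4]12C[C@@H:1]([CH:3]=[CH:5]1)[C@H:7](C)[O:9]2`

As drawn, from left to right, either reaction is a hetero-Diels-Alder reaction of a diene with a heterodienophile.

The two structures differ at a single place: C4 of the five-membered ring carries a chlorine atom in the chloro member and a methyl group in the methyl member. That group stands directly on a reacting atom, C4, which gains a bond in the reaction. In each member the diene is a substituted cyclopentadiene, with double bonds C4-C5 and C1-C3 joined through C3-C5, and with an unlabelled methylene carbon closing the ring between C1 and C4. The heterodienophile in both is acetaldehyde, whose carbonyl group joins C7 to O9. Two bonds form, C1-C7 and C4-O9, and no bond breaks. C7-O9 drops to a single bond, as do C1-C3 and C5-C4, while C3-C5 rises to a double bond. Each product is a bicyclic ether: a six-membered ring of C1, C3, C5, C4, O9 and C7, bridged across C1 and C4 by the methylene carbon. The varied group remains on C4, and the methyl group of acetaldehyde remains on C7.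

Electronic energy and the level B3LYP-D3(BJ)/def2-SVP apply to every barrier here; two barriers that lie 1.0 kcal/mol or less apart count as too close to call; one set of geometries, from the gas phase, serves both media; the zero of both barriers is the separated molecules. The members are compared by their exo transition states, and the endo ones are left out.

In the gas phase, the chloro member has a barrier of 18.9 kcal/mol and the methyl member one of 16.2 kcal/mol; between the two lies a gap of 2.7 kcal/mol, the methyl member being the lower.

In a conductor-like polarizable continuum model of acetonitrile the calculation gives 19.4 kcal/mol for the chloro member and 17.1 kcal/mol for the methyl member: the methyl member has the lower barrier, by 2.3 kcal/mol.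

The chloro member's barrier moves by +0.5 kcal/mol from the gas phase to the conductor-like model of acetonitrile, the methyl member's by +0.9 kcal/mol; the methyl member's barrier less the chloro member's makes a gap of -2.7 kcal/mol before the change and of -2.3 kcal/mol after, a move of 0.4 kcal/mol.

Across 501 counted pairs of 513 reactions in this class, by size, the median move is 0.9 kcal/mol for a barrier and 0.6 kcal/mol for a gap, and eight gaps of ten move by 1.3 kcal/mol or less; 350 of the pairs have a gap that is called in the gas phase: in the conductor-like model of acetonitrile the order is kept in 322 of these, turned round in none and too close to call in 28; this pair is among those counted.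

Turning to a further pair of the class, what the gap is in the gas phase serves as the estimate in the conductor-like model of acetonitrile, and eight of ten stay within 1.3 kcal/mol of that; a barrier by itself moves by 0.9 kcal/mol in the median, more than a gap (0.6 kcal/mol) but less than twice as far; none of these numbers says how accurate the continuum model is.

Worked on this pair: a move of 0.4 kcal/mol, within the allowance of 1.3 kcal/mol; the pair's order holds: the methyl member has the lower barrier in the gas phase and in the conductor-like model of acetonitrile.

How often such an estimate holds was counted on some computed cases of the class; for further cases it may hold less often.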